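How far along its path does the saddle point lie when boron tribromide adds to this alkyne, and does that go with other steps of its kind?

Let us start at the reactant end of the path, before any bond has started to change. Two molecules stand there. One is the alkyne `C[C:6]#[C:3]C`, with a triple bond between C6 and C3. The other is boron tribromide `Br[B:8](Br)[Br:5]`, in which B8 carries three bromine atoms, one of them labelled Br5. At the other end of the path stands one molecule, the product `C/[C:6](=[C:3](\C)[Br:5])[B:8](Br)Br`.

The step drawn here, read from left to right, is a haloboration of an alkyne, boron and the halogen adding to one side over four centres.

Now let us read the change atom by atom. Four atoms carry it: C6, C3, B8 and Br5. Every atom of both partners reappears in the product, and nothing departs. C6 is the alkyne carbon that receives boron: C6-B8 forms. C3 is the alkyne carbon that receives the bromine: C3-Br5 forms. The bromine comes from boron: B8-Br5 breaks. That makes two bonds that form and one that breaks. Between the two carbons, C6-C3 is drawn triple on the left and double on the right.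

What stands around these atoms? C6 and C3 each carry one methyl group, and each keeps it. Neither reacting carbon bears a hydrogen. The alkyne as drawn is the same at both ends, and the labels are what tell its two carbons apart. B8 has bromine atoms on it and nothing else. The two that are not Br5 stay on boron throughout. In the product, C6 bears its methyl group and the boron atom with those two bromines, and C3 bears its methyl group and Br5. As drawn, the two methyl groups stand on the same side of the double bond, with B8 and Br5 on the other side. These are the atoms and the bonds to follow along the path.

How far a bond has come means the share that it has made of its change in Wiberg bond order between the path's two ends; energies are electronic, at B3LYP-D3(BJ)/def2-SVP, in the gas phase, counted from the complex of the two partners. 9.8 kcal/mol up to the saddle point, -13.5 kcal/mol from end to end of the path. At the saddle point C6-B8 measures 1.67 Å (bond order 0.73), C3-Br5 measures 2.69 Å (bond order 0.18) and B8-Br5 measures 2.09 Å (bond order 0.85). The 35 steps of its class, computed alike, have a median of 41% for how far the three forming and breaking bonds have come at the saddle point, and eight of ten lie between 36% and 46%; here it is 42% on the mean: this step lies inside that span. These steps split at their median reaction energy, -12.2 kcal/mol: the more downhill half has its saddle points at a median of 40%, the other half at 43%: in this class the bonds have come less far at the saddle points of the more downhill steps; this step is of the more downhill half. Three classes computed alike, in the order of their median reaction energies, each with that median and with the median of how far the bonds have come at its saddle points: 3,936 steps of the kind a Diels-Alder reaction: -35.1 kcal/mol, 35%; this step's own class, 35 steps: -12.2 kcal/mol, 41%; 494 steps of the kind a retro-hetero-Diels-Alder loss of carbon dioxide from a 3,6-dihydro-2-pyranone to a diene: -0.4 kcal/mol, 53%. In this step's class the bonds have come within 5 points of the class's median in eight of ten or more of the steps: so much to allow for on a next step of the class; less far the more downhill that next step is.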